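What does the barrier of this step come to in two kinds of calculation, and what do I allow for on a next step of its kind?

Start with the groups on and beside the reacting atoms, as the reaction is drawn: `CO[C:3](=[S:7])[O:9][c:1]1ccc(C(=O)N(C)C)cc1>>CO[C:3]([S:7][c:1]1ccc(C(=O)N(C)C)cc1)=[O:9]`. As drawn, from left to right, this step is a 1,3 shift of an aryl group from oxygen to sulfur in O-aryl thiono compounds.

Take the reactant from its central carbon, C3. This carbon carries three groups: a methoxy group, a doubly bonded sulfur, S7, and a singly bonded oxygen, O9. S7 is bonded to C3 alone. O9 stands between C3 and C1, linking the central carbon to a six-membered benzene ring. C1 is the ring carbon that bears O9, and its two ring neighbours each carry a hydrogen. The ring carbon opposite C1 carries a dimethylamide group, whose carbonyl carbon is attached directly to the ring and whose nitrogen holds two methyl groups.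

Now the bonds. C1-O9 breaks and C1-S7 forms. O9-C3 rises to a double bond, and C3-S7 drops to a single bond. What is new in the product is a carbonyl group at C3 and a sulfur bridge: S7 now bears both C3 and C1.

Gas phase, electronic energies, barriers from the reactant at its lowest located minimum; the geometries come from B3LYP-D3(BJ)/def2-SVP. -2.4 kcal/mol: by so much this step's barrier moves from M06-2X/def2-TZVP, 47.0 kcal/mol, to ωB97M-V/def2-TZVP, 44.6 kcal/mol. The moves of 253 steps computed alike in its class have the median -2.6 kcal/mol; eight of ten of those steps lie between -2.8 kcal/mol and -2.4 kcal/mol: this step lies at the upper edge of that span. For a next step of this class computed alike, add the class's median to its barrier at M06-2X/def2-TZVP and allow 0.2 kcal/mol either way for the barrier at ωB97M-V/def2-TZVP: in the class itself that held for eight of ten or more of the steps. This step's own barriers, 47.0 kcal/mol at M06-2X/def2-TZVP and 44.6 kcal/mol at ωB97M-V/def2-TZVP, differ by 2.4 kcal/mol; the sum comes to 44.4 kcal/mol with the median, 0.2 kcal/mol away: within the allowance. This step belongs to the 253 steps counted.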